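`[N-:8]=[N+:6]=[O:3].C[C:1]#[C:2]c1ccco1`

Which bonds have to be made and which broken among N8, N6, O3, C1 and C2? Here is the step as drawn: `[N-:8]=[N+:6]=[O:3].C[C:1]#[C:2]c1ccco1>>C[c:1]1[n:8][n:6][o:3][c:2]1-c1ccco1`. The step drawn here, read from left to right, is a 1,3-dipolar cycloaddition of nitrous oxide to an alkyne.

You have two molecules to look at. `[N-:8]=[N+:6]=[O:3]` is nitrous oxide, a chain of three atoms: N8 at one end with the formal negative charge, N6 in the middle with the formal positive charge, and O3 at the other end. `C[C:1]#[C:2]c1ccco1` is the alkyne, with its triple bond between C1 and C2. What sits on those two carbons? C1 carries a methyl group. C2 carries a furan ring, a ring of five atoms with one oxygen, joined through the carbon next to that oxygen.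

Two bonds form, O3-C2 and N8-C1, and no atom leaves its partner. What becomes of the bonds already there? C2-C1, a triple bond in the alkyne, and O3-N6 and N6-N8, both double in nitrous oxide, are all bonds of the new ring in `C[c:1]1[n:8][n:6][o:3][c:2]1-c1ccco1`, which runs C1, N8, N6, O3, C2. The formal charges on N8 and N6 are gone in that drawing.

A solvent model enters by single points alone, on the geometries optimised in the gas phase; the zero of every barrier is the separated molecules; the level is B3LYP-D3(BJ)/def2-SVP throughout, and the kind of energy is electronic. This step's barrier stands at 24.7 kcal/mol in the gas phase and at 25.4 kcal/mol in a conductor-like polarizable continuum model of toluene; that makes a shift of +0.7 kcal/mol. Among the steps counted for the class, 99 in all, this change of medium moves the barrier by +1.0 kcal/mol in the median; +0.8 kcal/mol to +1.3 kcal/mol covers eight of ten steps; this step, itself counted, lies below that span. Should a further step of the class come up, the estimate of the barrier in the conductor-like model of toluene is the value in the gas phase plus 1.0 kcal/mol, plus or minus 0.3 kcal/mol (so far does the span reach from its median); the margin is on the shift alone, not on how true the continuum model is. Carried out on this step, the rule gives 24.7 kcal/mol plus 1.0 kcal/mol, that is 25.7 kcal/mol; in the conductor-like model of toluene the calculation finds 25.4 kcal/mol, a distance of 0.3 kcal/mol, inside the margin; without the 1.0 kcal/mol of the rule the gap is 0.7 kcal/mol; the margin goes by the span's longer side, so a step past the end that lies nearer the median may still be inside it.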